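In `[O:9]([C@H:2]([CH3:4])c1nc(c(s1)-c1cc(ncc1)NC(=O)c1ccccc1)-c1cccc(C)c1)[C:1](=[O:7])C>>[OH:7][C:1](C)=[O:9].C(Nc1nccc(-c2sc([CH:2]=[CH2:4])nc2-c2cc(ccc2)C)c1)(=O)c1ccccc1`, the carbon C2 bears the acetate oxygen O9, the methyl carbon C4 and a thiazole ring, joined at the ring carbon between nitrogen and sulfur. O9 is bonded to C1, which carries the carbonyl oxygen O7, and H4 is one of the hydrogens on C4. The other two substituted ring carbons carry a methylphenyl group and a pyridyl group with a benzoyl amide.

In kind, the step is a loss of acetic acid from an acetate.

Between the two sides, O7-H4 forms, while O9-C2 and C4-H4 break. C1-O7 falls to a single bond, and both C1-O9 and C2-C4 rise to double bonds.

From the structures one would expect partial cationic character on C2 and partial anionic character on the acetate unit. The forecaster reasoned that a secondary, conjugated C2 should lower the barrier relative to a simple primary ester. The forecaster thought that the thiazole could donate some density through sulfur and its pi system. It argued that the imine-like ring nitrogen should make that ring carbon electron-poor. It expected the ring to stabilise developing positive charge less well than a plain phenyl ring. Developing vinyl conjugation should give a little extra help, and the remote aryl, pyridyl and amide groups should have little effect. The forecaster expected O9-C2 to be greatly stretched at the saddle point. It expected C4-H4 to stay closer to carbon; it reasoned that the proton should move late relative to the carbon-oxygen cleavage.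

The reactant has an O9-C2 length of 1.44 Å in the path's first minimum and C4-H4 measuring 1.09 Å at the reactant end of the path. The saddle point shows lengths of 1.36 Å for O7-H4 and 2.07 Å for O9-C2 and 1.28 Å for C4-H4. On the carbon-oxygen distance, the forecast of 2.12 Å for O9-C2 is 0.05 Å longer than the calculated value. The guess of 1.28 Å for C4-H4 is exactly the calculated value. The acetic acid formed has an O7-H4 length of 0.97 Å at the product end of the path.

How far has each bond changed at the saddle point? Wiberg bond orders were taken from GFN2-xTB. Of the bonds that break, the optimised structure carries a bond order of 0.25 for O9-C2 at the saddle and a bond order of 0.49 for C4-H4. The new bond appears with a bond order of 0.31 for O7-H4. The acetate unit shows a bond order of 1.43 for C1-O7 and a bond order of 1.48 for C1-O9. The two carbons of the vinyl group carry a bond order of 1.37 for C2-C4.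

How high does this saddle point lie? The measure is gas-phase free energy (low modes treated after Grimme, 1 atm and 298 K), from the reactant-side minimum. Both energies and geometries are those of the neural network potential OrbMol v2. The potential approximates ωB97M-V in def2-TZVPD. A small network taught on like steps at the potential's target DFT level adjusted the electronic energies and left the geometries unchanged. The calculation arrives at a barrier that comes to 43.4 kcal/mol. The blind forecast of 43.0 kcal/mol for the barrier lies 0.4 kcal/mol under the calculated value. For the balance of the step, the calculation returns a 5.7 kcal/mol reaction energy, from start to end of the path, the products staying together as one complex. The path was followed from one initial conformer. The thermal terms stem from the potential without the correction.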